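Which bonds have to be made and broken in the step `C[C:5](=O)[O:4]/[CH:2]=[N:6]/c1cccc(C(F)(F)F)c1>>C[C:5](=O)[N:6](c1cccc(C(F)(F)F)c1)[CH:2]=[O:4]`, and what sits at the reacting atoms? The step drawn here, read from left to right, is a Mumm rearrangement. N6-C5 has to be made and O4-C5 has to be broken. One molecule stands on each side of the arrow, and no other reagent appears, so the change takes place within a single molecule. The reactant's reacting chain runs from C5 through O4 and C2 to N6. C5 is a carbonyl carbon: it carries a methyl group and a doubly bonded oxygen without a label, and it is bonded to O4. O4 has two neighbours, C5 and C2. C2 carries one hydrogen, a single bond to O4 and a double bond to N6. N6 bears no hydrogen; its neighbours are C2 and a six-membered benzene ring. That ring carries a trifluoromethyl group meta to the ring carbon bonded to N6. Neither the ring, the trifluoromethyl group nor the methyl group has a bond among those that change, and no atom carries a formal charge on either side. C5 and N6 are separated by O4 and C2 in the reactant. Two other bonds change their order: C2-O4 rises to a double bond and C2-N6 drops to a single bond. New in the product are N6-C5 and the carbonyl group at C2: N6 now bears the acetyl group, the formyl group and the aryl ring, which makes the product an imide, and O4 is the formyl oxygen on C2.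

On geometries from B3LYP-D3(BJ)/def2-SVP throughout: electronic energies in the gas phase, with barriers from the reactant at its lowest located minimum. This step's barrier reads 24.4 kcal/mol at B3LYP/def2-SVP and 22.4 kcal/mol at B3LYP-D3(BJ)/def2-SVP, a move by -2.0 kcal/mol. Of its class 52 steps are computed alike: for them that move has a median of -0.9 kcal/mol, and eight of ten lie between -1.8 kcal/mol and +0.3 kcal/mol: this step lies under the lower end of that span. What to allow for on a next step of this class computed alike: 1.2 kcal/mol around the barrier at B3LYP/def2-SVP with the class's median added, as in eight of ten or more of these steps. This step's own sum, 23.5 kcal/mol, misses its barrier at B3LYP-D3(BJ)/def2-SVP by 1.1 kcal/mol: within the allowance; the allowance is the longer of the span's two sides, so a step beyond the span's nearer end can still lie within the allowance; with nothing added the two barriers lie 2.0 kcal/mol apart; this step is one of the 52 steps counted.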